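`CC(C)(C)O[C:6]1=[C:9](Cl)[C:4](=[O:1])[C:3](=[O:2])[O:8]1>>CC(C)(C)O[C:6]([C:9](Cl)=[C:4]=[O:1])=[O:8].[C-:3]#[O+:2]`

`CC(C)[C:6]1=[C:9](Cl)[C:4](=[O:1])[C:3](=[O:2])[O:8]1>>CC(C)[C:6]([C:9](Cl)=[C:4]=[O:1])=[O:8].[C-:3]#[O+:2]`

The pair shown is made of two reactions of a single class: from left to right as drawn, a loss of carbon monoxide from a furan-2,3-dione to an alpha-oxoketene each time.

The tert-butoxy member and the isopropyl member differ in the group on C6: a tert-butoxy group in the one, an isopropyl group in the other. The left-hand side of each reaction is a single molecule with a five-membered ring. Its ring runs from O8 through C3, C4, C9 and C6 back to O8, with carbonyl groups at C3 and C4, chlorine on C9 and a double bond between C6 and C9. The right-hand side holds two molecules: carbon monoxide, made of C3 and O2, and an open-chain alpha-oxoketene, with O8 as a carbonyl oxygen on C6 and the ketene unit C9, C4 and O1 attached to that carbonyl carbon. In both reactions O8-C3 breaks and C3-C4 breaks. No new pair of atoms is bonded on the right-hand side. O8-C6 rises to a double bond, C4-C9 rises to a double bond, C3-O2 rises to a triple bond, and C9-C6 drops to a single bond. The changed group stands on C6 on both sides, on an atom whose bonds change, next to O8 on the left-hand side and in the alpha-oxoketene on the right-hand side.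

A reaction energy is, for both members, the difference between the separate, relaxed molecules of the two sides, left-hand side subtracted from right-hand side; what is compared throughout is the reaction energy at B3LYP-D3(BJ)/def2-SVP in the gas phase; which member has the lower, that is the more negative, reaction energy is said only for differences above 1.0 kcal/mol; the same structures, optimised at B3LYP-D3(BJ)/def2-SVP, are used for both kinds of energy, and the harmonic frequencies come from that level; in the free energies the temperature is 298.15 K and each molecule is an ideal gas at 1 atm; one molecule ends as two in both reactions: translation and rotation are gained at the cost of vibration, a gain of entropy that the free energy counts and the electronic energy does not. The tert-butoxy member has a reaction energy of 13.9 kcal/mol in electronic energy, the isopropyl member one of 25.3 kcal/mol: the tert-butoxy member is lower in reaction energy by 11.4 kcal/mol. The tert-butoxy member's reaction energy in free energy amounts to -0.9 kcal/mol, the isopropyl member's to 10.2 kcal/mol, so that the tert-butoxy member lies 11.1 kcal/mol lower. The isopropyl member's reaction energy less the tert-butoxy member's equals the energy of an exchange on paper, in which the isopropyl member's reaction runs forwards and the tert-butoxy member's backwards. On going from electronic energy to free energy the reaction energy of the tert-butoxy member shifts by -14.8 kcal/mol, the one of the isopropyl member by -15.1 kcal/mol; that takes the difference from +11.4 kcal/mol to +11.1 kcal/mol: a change of 0.3 kcal/mol. For 341 pairs from 235 reactions of the class, 0.3 kcal/mol is the median size of a difference's change, 15.7 kcal/mol that of a reaction energy's shift; in eight pairs out of ten the change is 0.6 kcal/mol or less; for the 196 pairs that can be ranked in electronic energy, the ranking in free energy is the same in 188, reversed in none and too close to call in 8; this pair is part of that count. Looking ahead to the next pair of this class, carry the difference in electronic energy over unchanged; eight times out of ten the difference in free energy lies within 0.6 kcal/mol of that; in 188 of the 196 ranked pairs the lower member stays the same; single reaction energies are shifted at least twice as much, 15.7 kcal/mol against 0.3 kcal/mol in the median; the counts compare one setting with the other and give no verdict on the harmonic treatment. This pair's own difference changes by 0.3 kcal/mol between the two settings, within the rule's 0.6 kcal/mol; the tert-butoxy member stays the lower member, in electronic energy and in free energy.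

How often such an estimate holds was counted on some computed cases of the class; for further cases it may hold less often.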